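The groups next to the metal come first, and I read them off this step: `COc1cc([CH:3]=[O:6])c(OCc2cccn3c(C)nnc23)cn1.[RuH:1]1<-2<-3<-4<-5<-6(<-[NH2:5]CC[N]1S(C)(=O)=O)<-[cH]1[c]2([cH]6[c]5(C)[cH]4[c]13C)C>>COc1cc([CH2:3][OH:6])c(OCc2cccn3c(C)nnc23)cn1.[Ru:1]<-1<-2<-3<-4<-56(<-[c]7([cH]5[c]4(C)[cH]1[c]3([cH]72)C)C)[N](S(=O)(=O)C)CC[NH:5]6`

At the start Ru1 carries mesitylene and a mesylated ethylenediamine. The hydride H1 sits on Ru1. The proton H5 sits on N5, the amine end of the diamine. The other nitrogen carries the mesyl group and is bonded to Ru1. The partner is an aromatic aldehyde, with C3 bonded to O6. Its ring holds a ring nitrogen, a methoxy group and an ether that ends in a fused aromatic ring system. The step is the reduction of a carbonyl group by a ruthenium hydride and the amine bound beside it. As drawn, C3-H1 and O6-H5 form, and Ru1-H1 and N5-H5 break. Both geometries and energies were produced by OrbMol v2, a neural network potential. At the start and at the end the two molecules form one complex. The aromatic ring on C3 points away from the ring ligand of Ru1, and the opposite arrangement was not computed.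

The forecaster was given the structures, the type of step, the method and a remark on the start, but no number. The forecaster reasoned that H1 and H5 reached the aldehyde in one concerted step, with the hydride leading and the proton staying largely on N5 until after the saddle point. It judged that the mesyl group drew charge from the sulfonamide nitrogen, which left that nitrogen only a modest support for the metal but kept the final amido form accessible. It expected the electron-rich mesitylene to make the hydride more available. It reasoned that C3 was unhindered and steric strain small, though the donating groups on the ring reduced the electrophilicity of C3 a little. It took the start for a hydrogen-bonded encounter minimum and expected a modest barrier. It judged that the new C3-H1 and O6-H5 bonds nearly offset the lost Ru1-H1 and N5-H5 bonds and the lost aldehyde conjugation, and with the alcohol held to the amido nitrogen it expected a step slightly uphill. It reasoned that H1 stayed substantially bound to the metal at the saddle point, with C3-H1 still long.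

Now the calculation. OrbMol v2 approximates ωB97M-V/def2-TZVPD, and a small network taught at this level on like steps corrected the electronic energies. Zero-point energy is not part of the electronic energies, while a hydrogen moves in this step. Barriers count from the starting form, as gas-phase electronic energy. I find a saddle point 17.3 kcal/mol above the start. One conformer and arrangement of the partners was followed, and a lower one is not ruled out. Counted from the start, the final form is 1.5 kcal/mol lower. I also read off a return barrier of 18.8 kcal/mol. I set the forecast beside these numbers. For the barrier the guess came to 10.0 kcal/mol, 7.3 kcal/mol too low. For end minus start the forecast was 2.0 kcal/mol, 3.5 kcal/mol too high.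

Now I look at the geometry, and I take the hydride first. At the transition state the hydride lies nearer to carbon than to the metal but still bridges both, and the proton is on the move. C3-H1 reads 1.22 Å at the top, and Ru1-H1 is 1.97 Å at the top. On C3-H1 at the transition state the forecaster offered 1.60 Å, which is 0.38 Å too long. On Ru1-H1 at the saddle point the forecaster named 1.72 Å, which is 0.25 Å too short. Then I turn to the proton. O6-H5 is 1.37 Å at the top, and N5-H5 is 1.16 Å at the top. I add the angles. The angle Ru1-H1-C3 is 127° at the top, and the angle N5-H5-O6 measures 161° at the top. Two bonds remain on my list. At the top O6-C3 measures 1.32 Å, and Ru1-N5 stands at 2.09 Å at the top. No bond lengths are given for the start and the end, as too few were checked. The path runs through to the alcohol, and it is less sure that no ion pair, with the hydride alone moved, lies on the way behind a saddle point of its own. Just this one step of the cycle was computed.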